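`[H]/N=[C:7](\[C:6](N)=[CH2:5])[N:9](C)C`

Let us put the bond changes on the board before anything else. N9-C5 forms. That is the one new bond, and nothing is drawn as breaking. In the starting material, `[H]/N=[C:7](\[C:6](N)=[CH2:5])[N:9](C)C`, N9 is the dimethylamino nitrogen and it is attached to C7, the carbon that also carries the imine nitrogen. C7 is joined to C6, C6 bears the amino group, and C6 is doubly bonded to the terminal methylene carbon C5. We read the chain as N9, C7, C6, C5, so joining its two ends closes a ring.

The product, `[H]/N=[C:7]1\[C-:6](N)[CH2:5][N+:9]1(C)C`, is drawn with four single bonds on N9, which therefore carries a formal positive charge. C6-C5 drops to a single bond, and the formal negative charge is drawn on C6, next to the amino group. The imine on C7 is drawn unchanged.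

At the saddle point the reacting atoms N9, C7, C6 and C5 form a ring of four atoms. The saddle point and the minima on both sides of it were optimised at B3LYP-D3(BJ)/def2-SVP in the gas phase, and the other two levels are single points on those structures.

What do we want to know? How high is the climb to this saddle point? How far does that height move when we change the level? And how far apart in energy are the two minima?

We need a convention before any energy goes on the board: energies are given in electronic energy at B3LYP-D3(BJ)/def2-SVP in the gas phase, unless something else is named, and a barrier is counted from the minimum at the reactant end of the path.

We take the shifts before the heights, one level after the other. For the step to the next level, in electronic energy in the gas phase, the change from B3LYP-D3(BJ)/def2-SVP to M06-2X/def2-TZVP//B3LYP-D3(BJ)/def2-SVP moves the barrier, counted from the minimum at the reactant end of the path, by 0.9 kcal/mol, which counts as about the same. For the third level, in electronic energy in the gas phase, the change from B3LYP-D3(BJ)/def2-SVP to ωB97M-V/def2-TZVP//B3LYP-D3(BJ)/def2-SVP moves the barrier, counted from the minimum at the reactant end of the path, by 0.2 kcal/mol, which counts as about the same.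

Now the heights themselves, in the same order of levels: the barrier in electronic energy above the minimum at the reactant end of the path in the gas phase, always with the saddle point and the minima on both sides as optimised at B3LYP-D3(BJ)/def2-SVP, comes to 65.1 kcal/mol at B3LYP-D3(BJ)/def2-SVP, 66.0 kcal/mol at M06-2X/def2-TZVP and 65.3 kcal/mol at ωB97M-V/def2-TZVP.

That leaves the question about the two ends of the path. Starting with the level of the geometries, the calculation gives a 49.4 kcal/mol reaction energy in electronic energy between the minima at the two ends of the path at B3LYP-D3(BJ)/def2-SVP in the gas phase. Next on the board we write a 45.6 kcal/mol reaction energy in electronic energy between the minima at the two ends of the path at M06-2X/def2-TZVP//B3LYP-D3(BJ)/def2-SVP in the gas phase. The last entry for this ring closure is a 46.1 kcal/mol reaction energy in electronic energy between the minima at the two ends of the path at ωB97M-V/def2-TZVP//B3LYP-D3(BJ)/def2-SVP in the gas phase.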